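How high is the barrier of this step, and what should I allow for on the next step of its kind?

Begin with the groups on the reacting atoms, as drawn in `CC(C)/[CH:6]=[S+:4]/[O-:5].C/[CH:9]=[CH:1]\OC(F)(F)F>>CC(C)[C@H:6]1[S:4][O:5][C@H:1](OC(F)(F)F)[C@@H:9]1C`. The step drawn here, read from left to right, is a 1,3-dipolar cycloaddition of a sulfine (a thiocarbonyl oxide) to an alkene.

In the sulfine, C6 carries an isopropyl group and one hydrogen and is doubly bonded to S4. S4 bears the formal positive charge, and O5, singly bonded to S4, bears the formal negative charge. The isopropyl group and O5 are drawn trans across the C6-S4 double bond.

The alkene has its double bond between C9 and C1. C9 carries a methyl group and one hydrogen; C1 carries one hydrogen and a trifluoromethoxy group, attached through its oxygen. The methyl group and the trifluoromethoxy group are drawn cis across that double bond. The two carbons of the alkene bear different groups, and the drawing says which end meets which atom of the sulfine.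

C6-C9 forms, and O5-C1 forms. C6-S4 drops to a single bond, and C9-C1 drops to a single bond. The transition state of the step is exo, and at that saddle point the reacting atoms form a ring of five atoms.

The product holds a new five-membered ring of S4, O5, C1, C9 and C6, with sulfur and oxygen as neighbours, and it has no formal charges. C6 bears the isopropyl group, C9 the methyl group and C1 the trifluoromethoxy group, each with one hydrogen, and all three carbons are drawn as stereocentres.

Geometries from B3LYP-D3(BJ)/def2-SVP; on them electronic energies in the gas phase, barriers from the separated molecules. From M06-2X/def2-TZVP to ωB97M-V/def2-TZVP this step's barrier goes from 20.9 kcal/mol to 21.0 kcal/mol: by +0.1 kcal/mol. Over 423 steps of the class, computed alike, that change has a median of +0.3 kcal/mol; its middle eight tenths run from -0.3 kcal/mol to +0.8 kcal/mol: this step lies inside that span. Between M06-2X/def2-TZVP and ωB97M-V/def2-TZVP the class's median move is small, +0.3 kcal/mol: on a next step of this class computed alike it is the allowance that counts: 0.6 kcal/mol around the barrier at M06-2X/def2-TZVP with the median added, as in eight of ten or more of these steps. On this step itself 20.9 kcal/mol with the median added gives 21.2 kcal/mol, 0.2 kcal/mol from the 21.0 kcal/mol at ωB97M-V/def2-TZVP: within that allowance.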